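`C[C:2](=[O:3])[CH:4]=[C:5]=[O:6].C[C:1](c1cc(F)cc(F)c1)=[O:10]>>C[C:2]1=[CH:4][C:5](=[O:6])[O:10][C@@:1](C)(c2cc(F)cc(F)c2)[O:3]1` is the methyl member, and `Cl[C:2]([CH:4]=[C:5]=[O:6])=[O:3].C[C:1](c1cc(F)cc(F)c1)=[O:10]>>C[C@:1]1(c2cc(F)cc(F)c2)[O:3][C:2](Cl)=[CH:4][C:5](=[O:6])[O:10]1` is the chloro member. Taken from left to right as drawn, the one reaction is a [4+2] cycloaddition of an alpha-oxoketene with a carbonyl compound to a 1,3-dioxin-4-one and so is the other.

The two drawings differ at one place: C2 carries a methyl group in the methyl member and a chloro group in the chloro member. The left-hand side of each reaction holds two molecules. One is the ketene partner, with C4 doubly bonded to C5 and C5 doubly bonded to O6; C4 is singly bonded to the carbonyl carbon C2, whose double bond goes to O3. The other is a methyl ketone bearing a difluorophenyl ring, with C1 doubly bonded to O10. The right-hand side of each holds one molecule with a new six-membered ring. Round that ring run C2, C4, C5, O10, C1 and O3. In both members, O3-C1 and C5-O10 are the new bonds. C2-C4 rises to a double bond. O3-C2 drops to a single bond, as do C4-C5 and C1-O10. The changed group sits on C2 on both sides. On the left-hand side C2 is a carbonyl carbon, bonded to O3 and C4. On the right-hand side C2 is a ring carbon, doubly bonded to C4 and singly bonded to O3. C2 is an atom whose bonds change, yet it is an end of neither new bond. O3, next to it, is an end of O3-C1, and C5 is reached through C4.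

Structures are not part of the comparison: reactants and products are the gas-phase ones in both media; two reaction energies within 1.0 kcal/mol of each other are too close to call; otherwise the more negative one is named as the lower; only the medium changes; the reaction energies stay electronic and at B3LYP-D3(BJ)/def2-SVP; right-hand side less left-hand side, taken between the separate, relaxed molecules of the two sides: that is either member's reaction energy. The methyl member has a reaction energy of -26.9 kcal/mol in the gas phase, the chloro member one of -17.5 kcal/mol, so that the methyl member lies 9.4 kcal/mol lower. In a conductor-like polarizable continuum model of toluene the methyl member shows a reaction energy of -25.6 kcal/mol, the chloro member one of -16.0 kcal/mol: the methyl member is lower in reaction energy by 9.6 kcal/mol. The difference, the chloro member's reaction energy less the methyl member's, is what a formal exchange would cost or give: the chloro member's reaction forwards together with the methyl member's backwards. The methyl member's reaction energy shifts by +1.3 kcal/mol between the gas phase and the conductor-like model of toluene; the chloro member's shifts by +1.5 kcal/mol: the difference goes from +9.4 kcal/mol to +9.6 kcal/mol, a change of 0.2 kcal/mol. For 824 pairs from 468 reactions of the class, 0.3 kcal/mol is the median size of a difference's change, 0.9 kcal/mol that of a reaction energy's shift; in eight pairs out of ten the change is 0.6 kcal/mol or less; 551 pairs can be ranked in the gas phase, and in the conductor-like model of toluene the ranking is unchanged in 524, reversed in none and lost, as too close, in 27; that count includes this pair. Given a further pair from this class, no correction is applied: the difference in the gas phase is taken over in the conductor-like model of toluene, and eight times out of ten that misses by 0.6 kcal/mol or less; the lower member stays the lower in 524 of 551 pairs that can be ranked; one reaction energy alone shifts by 0.9 kcal/mol in the median, at least double the 0.3 kcal/mol of a difference; the 0.6 kcal/mol reflects how the differences scatter, not how accurate the continuum model is. For this pair the rule is off by 0.2 kcal/mol, a miss within the 0.6 kcal/mol that covers eight pairs in ten; the methyl member stays the lower member, in the gas phase and in the conductor-like model of toluene.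

How often such an estimate holds was counted on some computed cases of the class; for further cases it may hold less often.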